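`CC1(c2cccnc2)C[C:7](=[O+:9][O-:1])C1`

A: Start at C7. It is a ring carbon of a four-membered carbocycle with a methylene group on each side, and the carbon across the ring carries a methyl group and a pyridine ring. C7 is double-bonded to O9, which has a formal plus charge, and O9 carries the terminal O1, which has a formal minus charge. The step as drawn is `CC1(c2cccnc2)C[C:7](=[O+:9][O-:1])C1>>CC1(c2cccnc2)C[C:7]2(C1)[O:9][O:1]2`.

B: What changes between the two sides?

A: C7-O1 forms as a new bond and C7-O9 drops to a single bond. The product has a three-membered ring of C7, O9 and O1, spiro on the four-membered ring.

A: As drawn, from left to right, this step is a closure of a carbonyl oxide to a dioxirane.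

B: Where do the geometries come from?

A: The saddle point and the minima on both sides were optimised at B3LYP-D3(BJ)/def2-SVP. Every other level is a single point on those geometries.

B: Then two questions for this one saddle point. What does going to each of the other levels do to the barrier? And how high is the barrier at each of them?

A: The setting, unless another is named: electronic energy, B3LYP-D3(BJ)/def2-SVP, the gas phase, with a barrier measured from the reactant at its lowest located minimum. Let us take the levels one functional after another, beginning with the family of the geometry's own level.

A: Set against B3LYP-D3(BJ)/def2-SVP, B3LYP/def2-SVP//B3LYP-D3(BJ)/def2-SVP moves the barrier, counted from the reactant at its lowest located minimum, by 0.0 kcal/mol: the two values count as about the same; both barriers are in electronic energy in the gas phase.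

B: And with the basis set changed?

A: Set against B3LYP-D3(BJ)/def2-SVP, B3LYP-D3(BJ)/def2-TZVP//B3LYP-D3(BJ)/def2-SVP moves the barrier, counted from the reactant at its lowest located minimum, by 0.9 kcal/mol: the two values count as about the same; both barriers are in electronic energy in the gas phase.

B: Now a different functional.

A: Set against B3LYP-D3(BJ)/def2-SVP, M06-2X/6-31G(d)//B3LYP-D3(BJ)/def2-SVP moves the barrier, counted from the reactant at its lowest located minimum, by 0.1 kcal/mol: the two values count as about the same; both barriers are in electronic energy in the gas phase.

B: That leaves the pair that shares one functional and differs in basis set.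

A: Set against B3LYP-D3(BJ)/def2-SVP, ωB97X-D/6-311+G(d,p)//B3LYP-D3(BJ)/def2-SVP moves the barrier, counted from the reactant at its lowest located minimum, by 0.2 kcal/mol: the two values count as about the same; both barriers are in electronic energy in the gas phase. The second of the pair comes next. Set against B3LYP-D3(BJ)/def2-SVP, ωB97X-D/def2-SVP//B3LYP-D3(BJ)/def2-SVP moves the barrier, counted from the reactant at its lowest located minimum, by 0.6 kcal/mol: the two values count as about the same; both barriers are in electronic energy in the gas phase.

B: Those were the shifts. What are the barriers themselves, in that order?

A: With the saddle point and the minima on both sides kept as optimised at B3LYP-D3(BJ)/def2-SVP, the barrier in electronic energy above the reactant at its lowest located minimum in the gas phase comes to 20.5 kcal/mol at B3LYP-D3(BJ)/def2-SVP, 20.5 kcal/mol at B3LYP/def2-SVP, 19.6 kcal/mol at B3LYP-D3(BJ)/def2-TZVP, 20.6 kcal/mol at M06-2X/6-31G(d), 20.3 kcal/mol at ωB97X-D/6-311+G(d,p) and 21.1 kcal/mol at ωB97X-D/def2-SVP.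

B: Now the product side of the step. What reaction energy belongs to each level?

A: The geometry's own level comes first, with a reaction energy that comes to -22.1 kcal/mol in electronic energy between the reactant and the product, each at its lowest located minimum at B3LYP-D3(BJ)/def2-SVP in the gas phase. Next comes a reaction energy that comes to -22.1 kcal/mol in electronic energy between the reactant and the product, each at its lowest located minimum at B3LYP/def2-SVP//B3LYP-D3(BJ)/def2-SVP in the gas phase. For the changed basis set the calculation has a reaction energy that comes to -19.7 kcal/mol in electronic energy between the reactant and the product, each at its lowest located minimum at B3LYP-D3(BJ)/def2-TZVP//B3LYP-D3(BJ)/def2-SVP in the gas phase.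

B: And the other functionals?

A: Here the closure of the three-membered ring comes with a reaction energy that comes to -30.1 kcal/mol in electronic energy between the reactant and the product, each at its lowest located minimum at M06-2X/6-31G(d)//B3LYP-D3(BJ)/def2-SVP in the gas phase. Then there is a reaction energy that comes to -23.1 kcal/mol in electronic energy between the reactant and the product, each at its lowest located minimum at ωB97X-D/6-311+G(d,p)//B3LYP-D3(BJ)/def2-SVP in the gas phase. The final entry is a reaction energy that comes to -26.3 kcal/mol in electronic energy between the reactant and the product, each at its lowest located minimum at ωB97X-D/def2-SVP//B3LYP-D3(BJ)/def2-SVP in the gas phase.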